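`C=CC[N:2]=[N+:8]=[N-:6].C[C:3]([N+](=O)[O-])=[CH2:4]`

Five atoms make up the ring in which the bonds change: N2, N8 and N6 of the azide, and C3 and C4 of the alkene. The azide is allyl azide, `C=CC[N:2]=[N+:8]=[N-:6]`, a chain of three nitrogen atoms carried on a methylene group, which in turn carries a terminal vinyl group. N2 is the nitrogen attached to that methylene group. N8 is the middle nitrogen, with a formal positive charge, and N6 is the end nitrogen, with a formal negative charge and no substituent. The alkene, `C[C:3]([N+](=O)[O-])=[CH2:4]`, is a propene with a nitro group on its central carbon. C3 is that central carbon: it bears the methyl group and, through the nitro nitrogen, the nitro group. C4 is the unsubstituted methylene end of the double bond.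

In the one step drawn, N2-C3 forms and N6-C4 forms, and the two molecules become a single ring. C3-C4 drops to a single bond, and N2-N8 drops to a single bond. N8 and N6 are joined by a double bond as drawn in both the azide and the product.

The product, `C=CC[N:2]1[N:8]=[N:6][CH2:4][C@@:3]1(C)[N+](=O)[O-]`, is a triazoline whose ring runs N2, N8, N6, C4, C3 and back to N2. The allyl group stays on N2, outside the ring, with its vinyl end as drawn in the azide. C3 is now a ring carbon next to N2; it holds the methyl and nitro groups and is a stereocentre. C4 is a ring methylene group between C3 and N6. The formal charges of N8 and N6 are gone in the product, and the nitro group keeps its own.

For this reaction's class there is a card, counted over 47 reactions that we computed ourselves; as drawn, each is a 1,3-dipolar cycloaddition of an azide to an alkene, and each has a path that joins its two ends; all of them are computed here along the path that bonds the substituted carbon of the alkene to the substituted nitrogen of the azide, and pair an azide with a 1,1-disubstituted alkene. The level is ωB97M-V/def2-TZVP//B3LYP-D3(BJ)/def2-SVP in the gas phase, the energies are electronic, and a barrier counts from the separated molecules. On the card the middle eight tenths of the barriers run from 16.1 kcal/mol to 21.1 kcal/mol, around a median of 18.1 kcal/mol. Tried on its own members, each left out in turn, the median of the others misses the calculated barrier by 2.1 kcal/mol on the mean; 57% of these estimates lie within two kcal/mol. For this reaction the estimate, the median of the other members, is 18.3 kcal/mol. Computed for this reaction itself, the barrier is 17.4 kcal/mol. Among the card's barriers this one lies inside the span that holds eight of ten. The estimate missed by 0.9 kcal/mol, too high; that is smaller than the card's mean error of 2.1 kcal/mol. At the saddle point, for N2-C3 the card's middle eight tenths run from 2.15 Å to 2.27 Å, the card's estimate is 2.20 Å, the calculated length 2.15 Å; for N6-C4 the card's middle eight tenths run from 1.99 Å to 2.12 Å, the card's estimate is 2.06 Å, the calculated length 2.03 Å. Judged by how far the bond changes have come, the transition state is early.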